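Which bonds change in `C[B@H-:5](CC#N)[N+:6](C)=[CH2:3]>>C[B:5](CC#N)[N:6](C)[CH3:3]`, and what margin does a further step of its class need? In the reactant, boron B5 bears a methyl group, a cyanomethyl group and the hydrogen H5, and it carries a formal negative charge. A methylene unit separates the cyano group from B5. Its neighbour N6 carries a formal positive charge, a methyl group and a double bond to the methylene carbon C3. The step drawn here, read from left to right, is a hydride shift from boron to carbon in the Lewis adduct of a borane and an imine. The step starts from the Lewis adduct of the borane and the imine, and the B-N bond stays; the saddle point and the path are computed here for that adduct alone, in the gas phase. B5-H5 breaks and H5-C3 forms, while C3-N6 drops to a single bond. In the product `C[B:5](CC#N)[N:6](C)[CH3:3]`, C3 is a methyl group holding the former H5, N6 is neutral, and B5 is neutral and three-coordinate. The two barriers are taken from the reactant at its lowest located minimum; one level serves throughout, B3LYP-D3(BJ)/def2-SVP in the gas phase, for geometries and harmonic frequencies too; in this class one molecule passes through the saddle point. Zero-point energy is what a molecule's vibrations keep at absolute zero; a barrier takes in its change from starting point to saddle point. The correction of -1.4 kcal/mol carries this step's electronic barrier, 31.6 kcal/mol, to the barrier with zero-point energy, 30.2 kcal/mol. The class is counted over 108 steps: their median correction is -1.4 kcal/mol, and four in five of them fall between -1.7 kcal/mol and -0.9 kcal/mol; the step told here lies inside that range. An estimate for a further step of the class: its electronic barrier with 1.4 kcal/mol taken off, give or take 0.5 kcal/mol; at least four counted steps in five bear that out. Here: 30.2 kcal/mol with the median correction, 30.2 kcal/mol by the calculation: 0.0 kcal/mol apart, inside the margin.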